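`[CH2:8]=[O+:9][O-:1].C1CC1[CH:4]=[CH2:5]>>C1CC1[C@H:4]1[O:1][O:9][CH2:8][CH2:5]1`

`[CH2:8]=[O+:9][O-:1].Fc1cccc([CH:4]=[CH2:5])c1>>Fc1cccc([C@H:4]2[O:1][O:9][CH2:8][CH2:5]2)c1`

The two reactions shown share their class: either one, taken from left to right as drawn, is a 1,3-dipolar cycloaddition of a carbonyl oxide to an alkene.

What stays the same in both reactions is the carbonyl oxide on the left-hand side: its methylene carbon C8 is double-bonded to the central, positively charged oxygen O9, which also carries the negatively charged terminal oxygen O1. Beside it stands an alkene in which the terminal methylene carbon C5 is double-bonded to C4, and C4 bears a hydrogen and the group that varies. The right-hand side of each reaction is a single neutral molecule, a saturated ring of five atoms with two adjacent oxygens. In this ring C8-C5 forms between the two methylene carbons, and O1-C4 forms between the terminal oxygen and the substituted alkene carbon. C8-O9 drops to a single bond, and C5-C4 drops to a single bond. The formal charges on O9 and O1 are gone. The one changed group is the substituent on C4: a cyclopropyl group in the cyclopropyl member and a 3-fluorophenyl group in the 3-fluorophenyl member. On both sides of each reaction, a ring carbon of this group is bonded directly to C4, an atom whose bonds change. On the right-hand side, C4 is the ring atom between O1 and C5. The fluorine of the 3-fluorophenyl member sits on the benzene ring, meta to the carbon attached to C4.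

The structures of reactants and products were optimised once, at B3LYP-D3(BJ)/def2-SVP, and their harmonic frequencies come from that level too; the four reaction energies are computed at B3LYP-D3(BJ)/def2-SVP for the gas phase; both reaction energies are defined alike: the difference between the separate, relaxed molecules of the two sides, with the left-hand side subtracted; which member has the lower, that is the more negative, reaction energy is said only for differences above 1.0 kcal/mol; each free energy is that of ideal gases at 1 atm and 298.15 K; both reactions join two molecules into one; the entropy lost with the free motion of two molecules enters only the free energy, with a plus sign. For the reaction energy in electronic energy the calculation returns -69.2 kcal/mol for the cyclopropyl member and -65.9 kcal/mol for the 3-fluorophenyl member; the cyclopropyl member's reaction energy is the lower of the two, by 3.3 kcal/mol. In free energy the reaction energy of the cyclopropyl member is -50.9 kcal/mol and that of the 3-fluorophenyl member -48.3 kcal/mol, so that the cyclopropyl member lies 2.6 kcal/mol lower. The 3-fluorophenyl member's reaction energy less the cyclopropyl member's equals the energy of an exchange on paper, in which the 3-fluorophenyl member's reaction runs forwards and the cyclopropyl member's backwards. The step from electronic energy to free energy changes the reaction energy of the cyclopropyl member by +18.3 kcal/mol and that of the 3-fluorophenyl member by +17.6 kcal/mol; the difference was +3.3 kcal/mol and becomes +2.6 kcal/mol: a change of 0.7 kcal/mol. From 175 reactions of this class 196 pairs were formed and counted: signs aside, the median is 17.9 kcal/mol for a reaction energy's shift and 0.4 kcal/mol for a difference's change, and 0.8 kcal/mol bounds the change in eight pairs out of ten; a lower member is named in electronic energy in 136 pairs; in free energy that member stays lower in 121, gives way in none, and the call is too close in 15; this pair was itself counted for the class. For one more pair from the class, carry the difference in electronic energy over unchanged; eight times out of ten the difference in free energy lies within 0.8 kcal/mol of that; in 121 of the 136 ranked pairs the lower member stays the same; for a single reaction energy the median shift is 17.9 kcal/mol: at least twice a difference's 0.4 kcal/mol; what is measured is the change of the kind of energy, not the error of the harmonic treatment. This pair: a change of 0.7 kcal/mol in the difference, within the 0.8 kcal/mol that covers eight pairs in ten; the ranking is the same both times: the cyclopropyl member lies lower in electronic energy and in free energy.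

How often such an estimate holds was counted on some computed cases of the class; for further cases it may hold less often.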